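Which bonds does the step `CC[N:4]=[N+:5]=[N-:8].CCS(=O)(=O)[C:1]#[N:2]>>CCS(=O)(=O)[c:1]1[n:4](CC)[n:5][n:8][n:2]1` make, and what barrier does it have in two kinds of calculation? The bonds to be made are N4-C1 and N8-N2, each joining an atom of the azide to an atom of the cyano group. As drawn, from left to right, this step is a 1,3-dipolar cycloaddition of an organic azide to a cyano group. The azide is ethyl azide, `CC[N:4]=[N+:5]=[N-:8]`, a chain of three nitrogens: N4 carries the ethyl group, N5 in the middle carries the formal positive charge, and N8 at the end carries the formal negative charge. Its partner is ethanesulfonyl cyanide, `CCS(=O)(=O)[C:1]#[N:2]`, in which C1 is triply bonded to N2 and singly bonded to the sulfur of the sulfonyl group; that sulfur also bears two oxygens and an ethyl group. N2 is the end atom of the cyano group and carries no substituent. New in the product, `CC[n:4]1[n:5][n:8][n:2][c:1]1S(=O)(=O)CC`, is a five-membered tetrazole ring of one carbon and four nitrogens, with the ethylsulfonyl group on C1 and the ethyl group on N4. Geometries from B3LYP-D3(BJ)/def2-SVP; on them electronic energies in the gas phase, barriers from the separated molecules. From B3LYP-D3(BJ)/def2-SVP to ωB97M-V/def2-TZVP this step's barrier goes from 4.3 kcal/mol to 13.4 kcal/mol: by +9.1 kcal/mol. The median move among 31 steps of its class computed alike is +5.5 kcal/mol; between +4.8 kcal/mol and +8.6 kcal/mol fall eight of ten moves: this step lies over the upper end of that span. The ωB97M-V/def2-TZVP barrier of a next step computed alike is estimated from its B3LYP-D3(BJ)/def2-SVP barrier by adding the class's median, and 3.1 kcal/mol is the allowance: in eight of ten cases or more a counted step stayed within the allowance. Left as they are, this step's two barriers are 9.1 kcal/mol apart; once the median is added the distance is 3.6 kcal/mol (the sum: 9.8 kcal/mol): outside the allowance. This step belongs to the 31 steps counted.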